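`O=[c:3]1[o:5][c:2](-c2ccccc2)[n:1][n:4]1-c1ccc(Cl)cc1`

Two aryl groups sit on the reacting atoms of this step: a phenyl group on C2 and a para-chlorophenyl group on N4, while C3 carries a carbonyl oxygen. The reaction as drawn is `O=[c:3]1[o:5][c:2](-c2ccccc2)[n:1][n:4]1-c1ccc(Cl)cc1>>O=[C:3]=[O:5].Clc1ccc([N-:4][N+:1]#[C:2]c2ccccc2)cc1`. As drawn, from left to right, this step is a loss of carbon dioxide from a 1,3,4-oxadiazol-2(3H)-one to a nitrile imine.

The reactant `O=[c:3]1[o:5][c:2](-c2ccccc2)[n:1][n:4]1-c1ccc(Cl)cc1` is a single five-membered ring of two carbons, two nitrogens and one oxygen. In it, O5 links C3 to C2, N4 links C3 to N1, and N1 is bonded to C2. Two bonds of this ring break: C2-O5 and N4-C3. Their loss opens the ring and separates a unit made of C3, O5 and the carbonyl oxygen. That unit is the product `O=[C:3]=[O:5]`, carbon dioxide, with C3 at its centre between the two oxygens. C3-O5 rises to a double bond. No new bond joins atoms that stood apart in the reactant.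

The other product, `Clc1ccc([N-:4][N+:1]#[C:2]c2ccccc2)cc1`, is an open chain of N4, N1 and C2, with the para-chlorophenyl group at the nitrogen end and the phenyl group at the carbon end. C2-N1 is a double bond in the ring and a triple bond in this chain. C2 has two bonded partners here, N1 and the phenyl group. N4 also has two, N1 and the para-chlorophenyl group. The chain carries formal charges, a positive one on N1 and a negative one on N4, and the reactant as drawn carries none.

By reaction energy is meant the difference between the separate, relaxed molecules of the two sides; both levels are run on one set of geometries, from B3LYP-D3(BJ)/def2-SVP; the energies are electronic, in the gas phase. The reaction energy of this step is 43.7 kcal/mol at B3LYP-D3(BJ)/def2-SVP, 48.4 kcal/mol at ωB97M-V/def2-TZVP, a shift of +4.7 kcal/mol. Within the class, over 111 counted steps, the shift has a median of +4.0 kcal/mol, eight of ten from +3.3 kcal/mol to +4.9 kcal/mol; this step is among those counted and lies inside that span. On a further step of the class, add 4.0 kcal/mol to its reaction energy at B3LYP-D3(BJ)/def2-SVP to estimate the one at ωB97M-V/def2-TZVP, give or take 0.9 kcal/mol, that span's farthest reach from its median; it is the shift's spread that the margin measures: how near either level comes to the true value is another matter. For this step the rule yields 43.7 kcal/mol plus 4.0 kcal/mol, that is 47.7 kcal/mol; the value computed at ωB97M-V/def2-TZVP is 48.4 kcal/mol; the difference, 0.7 kcal/mol, is inside the margin.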